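Let me read the drawing first. `CC(=O)[CH:8]=[N+:3]=[N-:6].CC(C)(C)C[C:2]#[CH:4]>>CC(=O)[C@@H:8]1[N:3]=[N:6][C:2](CC(C)(C)C)=[CH:4]1` is the acetyl member. C8 carries one hydrogen and the acetyl group. It is bonded to N3, with N6 at the end of the diazo unit. The alkyne `[CH:4]#[C:2]CC(C)(C)C` has a hydrogen on C4 and a neopentyl arm on C2. I count two bonds that form, C8-C4 and N6-C2. The new ring holds five atoms: C8, N3, N6, C2 and C4. C8-N3 drops to a single bond, and C2-C4 drops from a triple to a double bond.

Now the one change. The second member swaps the acetyl group for the methoxycarbonyl group, and its diazo partner is `COC(=O)[CH:8]=[N+:3]=[N-:6]`. The alkyne stays as it is. The varied group stands directly on C8, an atom that gains a bond. In both members a carbonyl carbon is the atom attached there.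

What would the swap do? The forecaster reasoned that the diazo partner would bring the electrons to the alkyne through its filled orbital. It reasoned that anything pulling density out of that partner would weaken the interaction and raise the barrier. The forecaster judged the ketone carbonyl to be the stronger pull, because the alkoxy oxygen of the ester would feed lone-pair density into its own carbonyl. The acetyl member would then have the more depleted diazo unit. The methoxycarbonyl member should therefore have the lower barrier. The forecaster also guessed a size for that gap.

What follows is electronic energy at ωB97M-V/def2-TZVP on geometries from B3LYP-D3(BJ)/def2-SVP in the gas phase, with each barrier counted from the separated molecules, wherever nothing else is named. Direction first: the blind forecast that the methoxycarbonyl member would have the lower barrier does not hold: the barrier in electronic energy above the separated molecules at ωB97M-V/def2-TZVP//B3LYP-D3(BJ)/def2-SVP in the gas phase for the methoxycarbonyl member, 19.5 kcal/mol, is higher than that for the acetyl member, 18.4 kcal/mol. The barrier in electronic energy above the separated molecules at ωB97M-V/def2-TZVP//B3LYP-D3(BJ)/def2-SVP in the gas phase of the methoxycarbonyl member lies 1.1 kcal/mol above that of the acetyl member. As for the gap, the blind forecast of 1.5 kcal/mol for the gap by which the methoxycarbonyl member would lie below the other, both barriers taken in electronic energy above the separated molecules at ωB97M-V/def2-TZVP//B3LYP-D3(BJ)/def2-SVP in the gas phase, came out 2.6 kcal/mol too large.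

I go to the transition states next. Bond orders are Wiberg bond orders in the IAO basis and charges are IAO charges, at B3LYP-D3(BJ)/def2-SVP. The group stands on C8. The bond to ask about is C8-C4, then N6-C2, along with the charges on the atoms they join. The two members are about the same in the C8-C4 distance, the N6-C2 distance, the charge on C8, the charge on N6, the charge on C4 and the charge on C2, all at the transition state.

How far along is the step at its saddle point? The transition state is early in both members.

Where does the step end? The reaction energy in electronic energy between the separate, relaxed molecules of the two sides at ωB97M-V/def2-TZVP//B3LYP-D3(BJ)/def2-SVP in the gas phase for the acetyl member, -48.6 kcal/mol, and that for the methoxycarbonyl member, -48.1 kcal/mol, are about the same.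

One pair of barriers remains. The barrier in electronic energy above the separated molecules at B3LYP-D3(BJ)/def2-SVP in the gas phase for the acetyl member, 15.0 kcal/mol, and that for the methoxycarbonyl member, 15.8 kcal/mol, are about the same.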